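`C[C:4](=[NH:3])[O:1][CH2:6]/[CH:7]=[CH:9]/c1cccc([N+](=O)[O-])c1`

A: The reactant has a methyl group on C4, and C4 also carries N3 and O1. O1 is bonded to the methylene carbon C6, C6 is bonded to C7, and C9 at the end of the chain carries a benzene ring with a nitro group in the meta position. The step as drawn is `C[C:4](=[NH:3])[O:1][CH2:6]/[CH:7]=[CH:9]/c1cccc([N+](=O)[O-])c1>>C[C:4]([NH:3][C@@H:9](c1cccc([N+](=O)[O-])c1)[CH:7]=[CH2:6])=[O:1]`.

B: Which bonds does that drawing change?

A: N3-C9 forms and O1-C6 breaks. C4-O1 rises to a double bond and N3-C4 drops to a single bond. C6-C7 rises to a double bond and C7-C9 drops to a single bond. In the product, N3 sits on C9, and C9 carries the benzene ring and C7.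

B: What is this step, then?

A: The step drawn here, read from left to right, is a [3,3]-sigmatropic rearrangement of an allylic imidate to an amide (the Overman type).

B: And the shape at the saddle point?

A: There the reacting atoms O1, C4, N3, C9, C7 and C6 form a ring of six atoms, a chair.

B: How high is that saddle point, and what energy separates the two ends of the step? How far do those two numbers differ from level to level?

A: Here the level is B3LYP-D3(BJ)/def2-SVP in the gas phase, energies are told in electronic energy and a barrier is measured from the reactant at its lowest located minimum, save where something else is named. The saddle point and the minima on both sides were optimised at this level, and each other level here is a single point on those geometries. The calculation finds a barrier of 37.7 kcal/mol in electronic energy above the reactant at its lowest located minimum at B3LYP-D3(BJ)/def2-SVP in the gas phase. The whole step comes with a reaction energy that comes to -14.8 kcal/mol in electronic energy between the reactant and the product, each at its lowest located minimum at B3LYP-D3(BJ)/def2-SVP in the gas phase.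

B: Take PBE0-D3(BJ)/def2-SVP on those geometries. What comes out?

A: That single point gives a barrier of 41.3 kcal/mol in electronic energy above the reactant at its lowest located minimum at PBE0-D3(BJ)/def2-SVP//B3LYP-D3(BJ)/def2-SVP in the gas phase. For the whole step it yields a reaction energy that comes to -15.6 kcal/mol in electronic energy between the reactant and the product, each at its lowest located minimum at PBE0-D3(BJ)/def2-SVP//B3LYP-D3(BJ)/def2-SVP in the gas phase. In electronic energy in the gas phase, the change from B3LYP-D3(BJ)/def2-SVP to PBE0-D3(BJ)/def2-SVP//B3LYP-D3(BJ)/def2-SVP raises the barrier, counted from the reactant at its lowest located minimum, by 3.6 kcal/mol.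

B: Now ωB97X-D/6-311+G(d,p), with its own basis set. What are the two numbers there?

A: This single point yields a barrier of 41.1 kcal/mol in electronic energy above the reactant at its lowest located minimum at ωB97X-D/6-311+G(d,p)//B3LYP-D3(BJ)/def2-SVP in the gas phase. The two ends of the step are separated by a reaction energy that comes to -16.2 kcal/mol in electronic energy between the reactant and the product, each at its lowest located minimum at ωB97X-D/6-311+G(d,p)//B3LYP-D3(BJ)/def2-SVP in the gas phase. In electronic energy in the gas phase, the change from B3LYP-D3(BJ)/def2-SVP to ωB97X-D/6-311+G(d,p)//B3LYP-D3(BJ)/def2-SVP raises the barrier, counted from the reactant at its lowest located minimum, by 3.4 kcal/mol.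

B: Next, M06-2X/6-311+G(d,p). What does it give?

A: Here we have a barrier of 43.3 kcal/mol in electronic energy above the reactant at its lowest located minimum at M06-2X/6-311+G(d,p)//B3LYP-D3(BJ)/def2-SVP in the gas phase. Beside it stands a reaction energy that comes to -13.2 kcal/mol in electronic energy between the reactant and the product, each at its lowest located minimum at M06-2X/6-311+G(d,p)//B3LYP-D3(BJ)/def2-SVP in the gas phase. In electronic energy in the gas phase, the change from B3LYP-D3(BJ)/def2-SVP to M06-2X/6-311+G(d,p)//B3LYP-D3(BJ)/def2-SVP raises the barrier, counted from the reactant at its lowest located minimum, by 5.6 kcal/mol.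

B: And with the other basis set, M06-2X/def2-TZVP?

A: That single point comes to a barrier of 44.4 kcal/mol in electronic energy above the reactant at its lowest located minimum at M06-2X/def2-TZVP//B3LYP-D3(BJ)/def2-SVP in the gas phase. For the whole step it has a reaction energy that comes to -11.8 kcal/mol in electronic energy between the reactant and the product, each at its lowest located minimum at M06-2X/def2-TZVP//B3LYP-D3(BJ)/def2-SVP in the gas phase. In electronic energy in the gas phase, the change from B3LYP-D3(BJ)/def2-SVP to M06-2X/def2-TZVP//B3LYP-D3(BJ)/def2-SVP raises the barrier, counted from the reactant at its lowest located minimum, by 6.7 kcal/mol.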